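On the left of `C=C[C@]1(CO)O[C@@H](n2cnc3c(=O)[nH]c(N)nc32)[C@@H:2](F)[C@@H:1]1[O:7][C:5](C)=[O:6]>>C=C[C@]1(CO)O[C@@H](n2cnc3c(=O)[nH]c(N)nc32)[C:2](F)=[CH:1]1.C[C:5](=[O:7])[OH:6]`, C1 carries an acetate group through O7, and its ring neighbour C2 carries a fluorine atom and H2. The other neighbour of C1 is a ring carbon bearing a vinyl group and a hydroxymethyl group. The other neighbour of C2 is a ring carbon bearing the bicyclic base. The ring has five atoms, one of them oxygen. Within the acetate group, C5 is bonded to O7 and to the carbonyl oxygen O6.

As drawn, the step is a loss of acetic acid from an acetate.

As drawn, O6-H2 forms, while C1-O7 and C2-H2 break. C5-O6 becomes a single bond, O7-C5 becomes double, and C2-C1 becomes double. In the ring of the product, C2 keeps its fluorine atom.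

The drawing leaves several matters open. How long are the two breaking bonds at the transition state, and how close is H2 to O6 there? How do the changes within the acetate group compare with those in the ring? How large is the barrier, and where does the step finish?

The reactant has C1-O7 measuring 1.43 Å at the path's start, beside C2-H2 at 1.09 Å in the path's first minimum. The saddle point shows lengths of 1.24 Å for O6-H2 and 1.95 Å for C1-O7 and 1.36 Å for C2-H2. The product side has an O6-H2 length of 0.98 Å at the path's product end.

In what follows, the bond orders are Wiberg values, computed with GFN2-xTB. What bond orders go with these lengths? Around H2 the computation yields an O6-H2 bond order of 0.43 in the transition state and a C2-H2 bond order of 0.40. The bond to the departing oxygen has a C1-O7 bond order of 0.36. Within the acetate group, the two carbon-oxygen bonds show a C5-O6 bond order of 1.40 and an O7-C5 bond order of 1.48. The ring bond between the two reacting carbons has a C2-C1 bond order of 1.32.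

Now the energies. The source of both energies and geometries is OrbMol v2, a neural network potential. The potential mimics ωB97M-V with def2-TZVPD. A small network taught on like steps at the potential's target DFT level adjusted the electronic energies and left the geometries unchanged. For the energies, the scale is gas-phase electronic energy, from the path's first minimum. The calculation gives this step a 51.4 kcal/mol barrier. The step closes with a 5.7 kcal/mol reaction energy between the two end minima, the products lying together as one complex. The path was followed from one initial conformer. Zero-point energy is missing from the electronic energies, while a hydrogen moves in this step.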